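`C=[C:6](C)[NH:2][C:3](C(C)(C)C)=[O:7]`

The question is which bonds change when this secondary amide rearranges, and how high the barrier of the step is. A tert-butyl group sits on the carbonyl carbon C3, and an isopropenyl group sits on the nitrogen N2 through its carbon C6, which also bears a methyl group and a methylene end; N2 bears one hydrogen: `C=[C:6](C)[NH:2][C:3](C(C)(C)C)=[O:7]>>[H]/[N:2]=[C:3](\C(C)(C)C)[O:7][C:6](=C)C`. The class of this step gathers steps that start from one molecule, drawn from two public data sets and recomputed at one level, in each of which, as here, a carbon-oxygen bond forms, a carbon-nitrogen bond breaks, a carbon-nitrogen single bond becomes a double bond and a carbon-oxygen double bond becomes a single bond. The class takes in which changing bonds share an atom and leaves out all else in a structure; in size the members go up to 10 non-hydrogen atoms.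

The reactant is at once an amide and an enamide: N2 links the carbonyl carbon C3 to the alkene carbon C6. The methylene end is joined to C6 by a double bond, and the three methyl groups of the tert-butyl group belong to one quaternary carbon bonded to C3. Neither C3 nor C6 bears a hydrogen. As drawn, no atom carries a formal charge on either side of the reaction. The reacting atoms make up the chain C6, N2, C3, O7, in which each atom is bonded to the next and the two end atoms are unbonded. N2 and O7 are the two atoms that share C3, and C6 is bonded to one of them in the reactant and to the other in the product. C6-O7 forms, and this new bond gives C6 its link to the rest of the molecule. C6-N2 breaks, and N2 keeps C3 as its one heavy neighbour beside its hydrogen. C3-N2 rises to a double bond and C3-O7 drops to a single bond, which makes O7 the bridge between C3 and C6 in an imidate. At the saddle point the reacting atoms form a ring of four atoms.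

Both barriers count from the minimum at the reactant end of the path, at B3LYP-D3(BJ)/def2-SVP, with geometries and harmonic frequencies of that level, as an ideal gas at 298.15 K and 1 atm; in this class one molecule passes through the saddle point. To the electronic barrier are added the changes in zero-point energy and thermal enthalpy and the entropy term, which is minus the temperature times the change in entropy. For this step the calculation gives 65.8 kcal/mol in electronic energy and 63.8 kcal/mol in free energy: its correction is -2.0 kcal/mol. -2.3 kcal/mol is the median correction over 111 of the class's steps, and -3.1 kcal/mol to -1.1 kcal/mol holds four in five of them; the step told here lies inside that range. A margin of 1.2 kcal/mol around the electronic barrier less 2.3 kcal/mol took in at least four in five of these steps: keep it for a further step. Here: 63.5 kcal/mol with the median correction, 63.8 kcal/mol by the calculation: 0.3 kcal/mol apart, inside the margin.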